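The drawing `C[S@@:9](=[O:3])[S:1][CH2:8]c1cccc(F)c1>>C[S:9][OH:3].Fc1cccc([CH:8]=[S:1])c1` puts a methyl group and a doubly bonded oxygen, O3, on the sulfur S9, a stereocentre as drawn. S9 is singly bonded to a second sulfur, S1, and S1 to the methylene carbon C8. C8 bears two hydrogens, one of them named H8, and a benzene ring with fluorine at a meta position. As drawn, from left to right, this step is a syn elimination of a thiosulfinate over five centres, giving a thiocarbonyl compound and a sulfenic acid.

Along the chain from O3 to H8 lie S9, S1 and C8, and these five atoms are the ones that react. At the saddle point the reacting atoms form a ring of five atoms. Two bonds break, H8-C8 and S1-S9, and H8-O3 forms. C8-S1 rises to a double bond, and S9-O3 drops to a single bond. What is new in the sulfenic acid `C[S:9][OH:3]` is the oxygen-hydrogen bond: S9 now bears the methyl group and a hydroxyl group. What is new in the thiocarbonyl compound `Fc1cccc([CH:8]=[S:1])c1` is the carbon-sulfur double bond: C8 now bears one hydrogen, the fluorinated ring and the terminal sulfur S1.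

In the steps of this class one molecule passes through the saddle point; either barrier is a height above the reactant at its lowest located minimum; energies, harmonic frequencies and geometries are from B3LYP-D3(BJ)/def2-SVP, the gas ideal, 1 atm, 298.15 K. To the electronic barrier are added the changes in zero-point energy and thermal enthalpy and the entropy term, which is minus the temperature times the change in entropy. -3.7 kcal/mol: that is the correction of this step, whose barrier is 15.3 kcal/mol in electronic energy and 11.6 kcal/mol in free energy. -3.2 kcal/mol is the median correction over 96 of the class's steps, and -4.1 kcal/mol to -2.8 kcal/mol holds four in five of them; the step told here lies inside that range. A margin of 0.9 kcal/mol around the electronic barrier less 3.2 kcal/mol took in at least four in five of these steps: keep it for a further step. 15.3 kcal/mol less 3.2 kcal/mol leaves 12.1 kcal/mol; computed: 11.6 kcal/mol; the gap, 0.5 kcal/mol, lies inside the margin. A basis as small as def2-SVP describes oxidised sulfur poorly. On the same geometries the more reliable ωB97M-V/def2-TZVP gives this step an electronic barrier of 25.8 kcal/mol.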